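For `COc1ccc([C:4]#[N+:9][CH2-:8])cc1.CC[C:3]#[CH:2]>>CC[C:3]1=[CH:2][C:4](c2ccc(OC)cc2)=[N:9][CH2:8]1`, at what point of the path between its two ends does the saddle point lie, and where does that place the step among its like?

C4-C2 and C8-C3 have to be made, and no bond has to be broken outright. Both new bonds join carbon to carbon. The step drawn here, read from left to right, is a 1,3-dipolar cycloaddition of a nitrile ylide to an alkyne.

The nitrile ylide `COc1ccc([C:4]#[N+:9][CH2-:8])cc1` brings a chain of three atoms: C4, N9 and C8. As drawn, N9 bears a formal positive charge and C8 a formal negative charge. C4 is the aryl end of that chain: it carries a phenyl ring, and that ring bears a methoxy group para to C4. C8 is a methylene end with two hydrogens. N9 stands between C4 and C8 and carries no group of its own.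

The alkyne `CC[C:3]#[CH:2]` brings two atoms, C2 and C3. C2 is the terminal carbon and carries one hydrogen, and C3 carries an ethyl group.

C4-C2 forms between the aryl-bearing carbon of the ylide and the hydrogen-bearing carbon of the alkyne. C8-C3 forms between the methylene end of the ylide and the ethyl-bearing carbon of the alkyne. C2-C3, a triple bond in the alkyne, stands as a double bond in the product, and so does C4-N9, drawn as a triple bond in the ylide. C8-N9 is drawn as a single bond on both sides.

The product `CC[C:3]1=[CH:2][C:4](c2ccc(OC)cc2)=[N:9][CH2:8]1` holds a five-membered ring of four carbons and one nitrogen. Read round that ring, the atoms stand in the order C8, C3, C2, C4, N9. Every group stays where it was: the hydrogen on C2, the ethyl group on C3, the methoxyphenyl group on C4 and both hydrogens on C8. Seen from the ring, C2 lies between the ethyl-bearing C3 and the aryl-bearing C4, while C8 lies next to C3 and N9 next to C4.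

Energies are electronic, at B3LYP-D3(BJ)/def2-SVP in the gas phase, counted from the complex of the two partners; how far a bond has come means the share made of its change in Wiberg bond order between the path's two ends. The step has a barrier of 11.2 kcal/mol and a reaction energy of -88.5 kcal/mol. At the saddle point C4-C2 measures 2.45 Å (bond order 0.21) and C8-C3 measures 2.50 Å (bond order 0.20). The 69 steps of its class, computed alike, have a median of 17% for how far the two forming bonds have come at the saddle point, and eight of ten lie between 15% and 20%; here it is 19% on the mean: this step lies at the upper edge of that span, within a point of its end. Of these steps the half with a reaction energy of -89.7 kcal/mol or under has its saddle points at a median of 16%, the other half at 19%: in this class the bonds have come less far at the saddle points of the more downhill steps; this step is of the less downhill half. Three classes, computed alike and ordered by their median reaction energies, each with that median and, behind it, the median of how far the bonds have come at its saddle points: this step's own class, 69 steps: -89.7 kcal/mol, 17%; 34 steps of the kind a Diels-Alder reaction of a 2-pyrone with an alkene: -13.6 kcal/mol, 40%; 85 steps of the kind a retro-hetero-Diels-Alder loss of sulfur dioxide from a sultine to a diene: +7.3 kcal/mol, 55%. Within 3 points of the median of this step's class: there lie eight of ten or more of its steps, and so much a next step of the class has to allow for; less far the more downhill that next step is. At the more reliable ωB97M-V/def2-TZVP the median reaction energy for the Diels-Alder reaction of a 2-pyrone with an alkene would be about -21 kcal/mol in place of -13.6 kcal/mol.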